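Two bonds have to be made in `Fc1ccc([N:8]=[N+:6]=[N-:4])cc1.C[C:9]#[C:7]C=O>>C[c:9]1[n:8](-c2ccc(F)cc2)[n:6][n:4][c:7]1C=O`: N8-C9 and N4-C7. Nothing is broken outright; N8-N6, N6-N4 and C9-C7 all stay in the product, each with its bond order going down. The step drawn here, read from left to right, is a 1,3-dipolar cycloaddition of an azide to an alkyne.

Now the partners, atom by atom, so I can redraw this later without looking anything up. The azide `[N-:4]=[N+:6]=[N:8]c1ccc(F)cc1` is a benzene ring with a fluorine on one carbon and, on the carbon para to it, the chain of N8, N6 and N4. N8 is the nitrogen bonded to the ring. N6 is the middle nitrogen and carries the formal plus charge. N4 is the terminal nitrogen and carries the formal minus charge. Both N8-N6 and N6-N4 are drawn as double bonds.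

The alkyne `C[C:9]#[C:7]C=O` has a chain of four carbons, and C9 and C7 are the two ends of its triple bond. C9 bears a methyl group. C7 bears a formyl group, with the aldehyde carbon bonded directly to C7, so the carbon-oxygen double bond stands one atom away from a reacting carbon. Neither reacting carbon has a hydrogen on it.

Next, the pairing, which is the part I mix up. N8, the nitrogen with the fluorophenyl group, bonds to C9, the carbon with the methyl group. N4, the nitrogen with no substituent, bonds to C7, the carbon with the formyl group. N6 forms no new bond and ends up between N8 and N4.

The product `C[c:9]1[c:7](C=O)[n:4][n:6][n:8]1-c1ccc(F)cc1` is a ring of three nitrogens and two carbons. Going round it: N8, N6, N4, C7, C9, and back to N8. The fluorophenyl group stays on N8, the methyl group on C9 and the formyl group on C7, and none of those three attachments appears among the bonds that change. The product is drawn with no formal charges. N8-C9 and N4-C7 form in the same step. At the saddle point the reacting atoms N8, N6, N4, C7 and C9 form a ring of five atoms.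

A bond's progress is the share made of its change in Wiberg bond order from end to end of the path; the energies, electronic, in the gas phase, at B3LYP-D3(BJ)/def2-SVP, count from the complex of the two partners. The step has a barrier of 20.3 kcal/mol and a reaction energy of -68.9 kcal/mol. The saddle point has N8-C9 at 2.16 Å (bond order 0.29) and N4-C7 at 2.18 Å (bond order 0.29). 23%: so far, on the mean, the two forming bonds have come at the saddle point; over 145 steps of the class, computed alike, the median is 22%, and the middle eight tenths run from 21% to 24%: this step lies at the upper edge of that span, within a point of its end. These steps split at their median reaction energy, -66.6 kcal/mol: the more downhill half has its saddle points at a median of 21%, the other half at 22%: within a point of each other: in this class the two halves do not part; this step is of the more downhill half. Three classes, computed alike and ordered by their median reaction energies, each with that median and, behind it, the median of how far the bonds have come at its saddle points: this step's own class, 145 steps: -66.6 kcal/mol, 22%; 142 steps of the kind a loss of carbon dioxide from a beta-lactone ([2+2] cycloreversion to an alkene): -14.7 kcal/mol, 59%; 409 steps of the kind a retro-hetero-Diels-Alder loss of carbon dioxide from a 3,6-dihydro-2-pyranone to a diene: -0.4 kcal/mol, 53%. In this step's class the bonds have come within 2 points of the class's median in eight of ten or more of the steps: so much to allow for on a next step of the class.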